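The bonds to be made and broken are read from the reaction as drawn: `C[n:9]1[n:4][n:1][c:6](-c2ccccc2-c2ccc(Br)cc2)[n:5]1>>C[N-:9][N+:5]#[C:6]c1ccccc1-c1ccc(Br)cc1.[N:4]#[N:1]`. The step drawn here, read from left to right, is a loss of dinitrogen from a 2,5-disubstituted tetrazole to a nitrile imine.

Which bonds are broken? Two of them: C6-N1 breaks and N9-N4 breaks. Both lie in the five-membered ring of the reactant, whose atoms run N9, N4, N1, C6, N5 and back to N9. That ring holds four nitrogens and one carbon. No pair of atoms that is unbonded in the reactant is bonded in the products.

What becomes of the ring bonds that survive between reacting atoms? C6-N5 is a ring bond in the reactant and is drawn as a triple bond in the product. N4-N1 is a ring bond in the reactant and is drawn as the triple bond of dinitrogen.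

What sits at the reacting atoms? N9 bears a methyl group. C6 bears an aryl group: a benzene ring with a further phenyl ring on the carbon ortho to the link to C6, and that outer ring carries a bromine para to the bond between the two rings. N1, N4 and N5 carry no substituent, and the reactant carries no formal charge.

What comes out? Two molecules: dinitrogen, made of N4 and N1, and the nitrile imine, in which the five-membered ring is gone. There N5 keeps N9 as its neighbour and carries a formal positive charge, while N9, with its methyl group, carries a formal negative charge. C6 keeps the aryl group, within which nothing changes.

Gas phase, electronic energies, barriers from the reactant at its lowest located minimum; the geometries come from B3LYP-D3(BJ)/def2-SVP. Between M06-2X/def2-TZVP and ωB97M-V/def2-TZVP this step's barrier moves by +1.3 kcal/mol: from 49.3 kcal/mol to 50.6 kcal/mol. Eight of ten of the 171 steps of its class computed alike show a move between +0.7 kcal/mol and +1.8 kcal/mol, with a median of +1.3 kcal/mol: this step lies inside that span. In eight of ten or more of these steps the class's median, added to the barrier at M06-2X/def2-TZVP, gave the barrier at ωB97M-V/def2-TZVP to within 0.6 kcal/mol: on a next step of the class computed alike allow for that much. On this step itself 49.3 kcal/mol with the median added gives 50.6 kcal/mol, 0.0 kcal/mol from the 50.6 kcal/mol at ωB97M-V/def2-TZVP: within that allowance; taken as it is, the barrier at M06-2X/def2-TZVP misses that at ωB97M-V/def2-TZVP by 1.3 kcal/mol; this step is one of the 171 steps counted.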